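`O=c1o[cH:1][cH:4][cH:6][cH:5]1.COC(OC)[CH:3]=[CH2:7]`

Two new bonds, C5-C7 and C1-C3, have to form in `O=c1o[cH:1][cH:4][cH:6][cH:5]1.COC(OC)[CH:3]=[CH2:7]>>COC(OC)[C@H:3]1[C@H:1]2OC(=O)[C@H:5]([CH:6]=[CH:4]2)[CH2:7]1`, and none has to break. The step drawn here, read from left to right, is a Diels-Alder reaction of a 2-pyrone with an alkene. The pyrone is a six-membered ring of five carbons and one oxygen. Its carbonyl carbon stands between the ring oxygen and C5, and the four carbons C1, C4, C6 and C5 run in a chain, each with one hydrogen. C1, at one end of that chain, carries the ring oxygen. The alkene is a chain of three carbons: C7 is a methylene end, and C3 bears one hydrogen and a carbon that carries two methoxy groups and a hydrogen. As drawn, C4-C1, C5-C6 and C7-C3 drop to single bonds, and C6-C4 rises to a double bond. New in the product is a six-membered ring of carbons, C1, C3, C7, C5, C6 and C4, bridged across C1 and C5 by the ring oxygen and the carbonyl carbon. C1 now bears the ring oxygen and C3, C5 bears the carbonyl carbon and C7, and C7 is a methylene link to C3. The geometries come from B3LYP-D3(BJ)/def2-SVP; the barriers, electronic energies in the gas phase, count from the separated molecules. At B3LYP-D3(BJ)/def2-SVP this step's barrier is 12.9 kcal/mol, at ωB97M-V/def2-TZVP 17.9 kcal/mol: a move by +5.0 kcal/mol. Its class, 180 steps computed alike, has a median of +4.7 kcal/mol for that change, with eight of ten from +3.9 kcal/mol to +6.2 kcal/mol: this step lies inside that span. For a next step of this class computed alike: add the class's median to the barrier at B3LYP-D3(BJ)/def2-SVP and allow for 1.5 kcal/mol: in eight of ten or more of these steps the sum lay that near the barrier at ωB97M-V/def2-TZVP. If nothing is added, this step's barrier at B3LYP-D3(BJ)/def2-SVP is 5.0 kcal/mol off the one at ωB97M-V/def2-TZVP; adding the median gives 17.6 kcal/mol and leaves 0.3 kcal/mol: within the allowance. This step is itself among the 180 steps counted.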